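Start with what is drawn. I write the step out: `CO[C:3](=[CH2:4])[O:1][CH2:6][C:2]#[C:9]c1cccc(F)c1>>CO[C:3]([CH2:4][C:9](c1cccc(F)c1)=[C:2]=[CH2:6])=[O:1]`. On the left, C3 carries a methoxy group, O1, and a double bond to the methylene carbon C4. O1 links C3 to the methylene carbon C6. C6 is joined to C2, and C2 is tied by a triple bond to C9. C9 carries the aryl ring, with fluorine meta to the point of attachment. I trace the chain: C4, C3, O1, C6, C2, C9. That makes six atoms in a row, with a methylene end at C4 and the ring-bearing carbon C9 at the other end.

Now the right side. C4 is bonded to C9, and C9 keeps its aryl ring. C3 keeps the methoxy group and carries O1 as a carbonyl oxygen, so an ester group stands there. C9, C2 and C6 make up the allene, with C6 as its methylene end. So C4-C9 forms and O1-C6 breaks. Those are the two bonds I track. C3-O1 rises to a double bond, and C4-C3 drops to a single bond. C6-C2 rises to a double bond, and C2-C9 goes from triple to double. That settles the bookkeeping of the drawing, and I go on to the path.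

As drawn, from left to right, this step is a propargyl Claisen-type [3,3]-sigmatropic rearrangement to an allene.

Now I fix the conventions. Energies are given in electronic energy at B3LYP-D3(BJ)/def2-SVP in the gas phase and a barrier is counted from the minimum at the reactant end of the path, unless something else is named. The bond orders are of Wiberg's kind, in the IAO basis.

I look at C4 and C9, then at O1 and C6. 25% of the way along the stretch of the path in which the bonds change, the electronic energy at B3LYP-D3(BJ)/def2-SVP in the gas phase lies 17.2 kcal/mol above the minimum at the reactant end of the path; C4-C9 measures 2.41 Å (bond order 0.17), O1-C6 measures 1.65 Å (0.69).

Where does the transition state lie? The transition state is reached at 35% of the stretch of the path in which the bonds change.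

Early or late? Early or late is judged here by the bond orders: on average the two forming and breaking bonds have come 35% of their way at the transition state (early under 40%, late over 60%), which makes it early; the place on the way, in per cent of the stretch, is a second measure. Along the path the bonds change in one stage.

How high is that saddle point? The calculation gives a barrier of 18.7 kcal/mol in electronic energy above the minimum at the reactant end of the path at B3LYP-D3(BJ)/def2-SVP in the gas phase. Next to it stands a barrier of 23.3 kcal/mol in electronic energy above the minimum at the reactant end of the path at ωB97M-V/def2-TZVP//B3LYP-D3(BJ)/def2-SVP in the gas phase.

Now I return to C4-C9 and O1-C6. 97% of the way along the stretch of the path in which the bonds change, the electronic energy at B3LYP-D3(BJ)/def2-SVP in the gas phase lies 18.4 kcal/mol below the minimum at the reactant end of the path; C4-C9 measures 1.62 Å (bond order 0.90), O1-C6 measures 2.35 Å (0.04). At 97% of that stretch the path is not yet at its end: the energy there lies 23.5 kcal/mol above the minimum at the product end of the path. The whole step carries a -41.9 kcal/mol reaction energy in electronic energy between the minima at the two ends of the path at B3LYP-D3(BJ)/def2-SVP in the gas phase.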